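`C[C:4](C)(c1ccc(F)cc1)[c:6]1[n:7][o:8][c:9](=O)[o:5]1>>C[C:4](C)(c1ccc(F)cc1)[N:7]=[C:6]=[O:5].O=[C:9]=[O:8]`

`CC(=O)[C:4](C)(C)[c:6]1[n:7][o:8][c:9](=O)[o:5]1>>CC(=O)[C:4](C)(C)[N:7]=[C:6]=[O:5].O=[C:9]=[O:8]`

The pair shown is made of two reactions of a single class: from left to right as drawn, a loss of carbon dioxide from a dioxazolone to an isocyanate (the Lossen type) each time.

The single change between the two structures is the group on C4: the 4-fluorophenyl member carries a 4-fluorophenyl group there, and the acetyl member carries an acetyl group. On the left-hand side of each reaction stands one molecule, a dioxazolone whose five-membered ring runs through C6, N7, O8, C9 and O5 and closes back on C6. C4 is attached to this ring at C6, and C9 bears an exocyclic carbonyl oxygen. On the right-hand side stand two molecules. One is an isocyanate, in which N7 is doubly bonded to C6 and C6 is doubly bonded to O5. The other is carbon dioxide, made up of C9, O8 and the exocyclic oxygen. In both members the right-hand side has one bond that the left-hand side lacks, C4-N7, and three bonds of the left-hand side are gone: C4-C6, N7-O8 and C9-O5. C6-O5 rises to a double bond, and O8-C9 rises to a double bond. On each side of each reaction the changed group is bonded directly to C4, an atom whose bonds change. The atom of the group that stands on C4 is a ring carbon in the 4-fluorophenyl member, with the fluorine at the opposite ring position, and the carbonyl carbon in the acetyl member.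

Both reaction energies are defined alike: the difference between the separate, relaxed molecules of the two sides, with the left-hand side subtracted; structures are not part of the comparison: reactants and products are those optimised at B3LYP-D3(BJ)/def2-SVP for both levels; neither the kind of energy nor the medium changes: each number is an electronic reaction energy in the gas phase; reaction energies are ranked with their signs, the more negative being the lower, and not ranked at 1.0 kcal/mol or less apart.

For the reaction energy at B3LYP-D3(BJ)/def2-SVP the calculation returns -41.7 kcal/mol for the 4-fluorophenyl member and -42.0 kcal/mol for the acetyl member: a difference of 0.3 kcal/mol, too close to call.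

Taken at ωB97M-V/def2-TZVP, the reaction energy is -38.5 kcal/mol in the 4-fluorophenyl member's case and -39.8 kcal/mol in the acetyl member's: the acetyl member is lower in reaction energy by 1.3 kcal/mol.

Subtracting the 4-fluorophenyl member's reaction energy from the acetyl member's gives the energy of a formal exchange: the acetyl member's reaction forwards, the 4-fluorophenyl member's backwards.

As the level changes, the 4-fluorophenyl member's reaction energy shifts by +3.2 kcal/mol, the acetyl member's by +2.2 kcal/mol; with its sign, the difference is -0.3 kcal/mol before and -1.3 kcal/mol after the change, 1.0 kcal/mol apart.

The count for this class covers 269 pairs built from 190 reactions: signs aside, the median is 3.2 kcal/mol for a reaction energy's shift and 0.2 kcal/mol for a difference's change, and 0.4 kcal/mol bounds the change in eight pairs out of ten; a lower member is named at B3LYP-D3(BJ)/def2-SVP in 104 pairs; at ωB97M-V/def2-TZVP that member stays lower in 98, gives way in none, and the call is too close in 6; this pair was itself counted.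

For one more pair from the class, take the difference at ωB97M-V/def2-TZVP to be its value at B3LYP-D3(BJ)/def2-SVP: within 0.4 kcal/mol of that value eight times out of ten; of the 104 ranked pairs the ranking survives in 98; single reaction energies are shifted at least twice as much, 3.2 kcal/mol against 0.2 kcal/mol in the median; what is measured is the change of level, not the error of either level.

This pair's own difference changes by 1.0 kcal/mol between the two settings, outside the rule's 0.4 kcal/mol; at B3LYP-D3(BJ)/def2-SVP no lower member can be named, while at ωB97M-V/def2-TZVP the acetyl member lies lower.

How often such an estimate holds was counted on some computed cases of the class; for further cases it may hold less often.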